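Put yourself in the forecaster's seat. It could see the structures, the bonds that change, the level and the medium; it could see no number of the calculation. You get the same view, the step as drawn: `c1cc(ccc1C(C)(C)C)CNC(=O)c1n(C)nc([c:7]1[Cl:2])C1CC1.c1cc(cc[c:3]1[O-:1])F>>[O:1]([c:7]1c(C2CC2)nn(C)c1C(=O)NCc1ccc(cc1)C(C)(C)C)[c:3]1ccc(F)cc1.[Cl-:2]`. As drawn, the step is an attack by an anion at a halogen-bearing aromatic carbon. O1 is the oxygen of the 4-fluorophenoxide and carries the negative charge. C7 is the ring carbon of the substrate that bears Cl2. The bond C7-O1 forms and the bond C7-Cl2 breaks.

What could you reason from that alone? The forecaster judged C7 a poor electrophile, and it reasoned that the neighbouring carboxamide offered the only real activation. The forecaster expected a single concerted displacement with no long-lived intermediate. What of the gas phase? The forecaster expected the two partners to be strongly bound there, with the phenoxide oxygen resting on the amide hydrogen. And the barrier? The forecaster reasoned that charge had to be pushed into an electron-rich ring, and it expected the climb from those bound partners to carry that cost. And the transition state? The forecaster reasoned that an unactivated ring would need substantial bond formation before chloride could leave. It expected a fairly short carbon-oxygen bond at the saddle point, and it expected the carbon-chlorine bond to be clearly stretched.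

Now turn to the calculation. Both geometries and energies were computed with OrbMol v2 (a neural network potential). Numbers mean gas-phase electronic energy, counted from the two partners' complex.

How high is the climb? You get a barrier of 33.0 kcal/mol. The blind forecast of 32.0 kcal/mol for the barrier proved 1.0 kcal/mol too low. For the step as a whole, the computation returns a reaction energy of -20.2 kcal/mol, between the path's two minima, where the products remain together as one complex. A single arrangement and conformer of the partners was followed, and a lower one is not ruled out.

Next, how far have the bonds changed at the transition state? Wiberg bond orders and charges are from GFN2-xTB. You read a bond order of 0.47 for C7-O1 in the transition structure and a bond order of 0.84 for C7-Cl2, with a bond order of 1.20 for C3-O1 beside them.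

What about the lengths? For the new bond, the product gives you C7-O1 measuring 1.36 Å at the product end of the path, and the computed saddle point has C7-O1 measuring 1.78 Å at the saddle. The forecast of 1.80 Å for C7-O1 came out 0.02 Å too long. For the bond that breaks, the reactant has C7-Cl2 measuring 1.72 Å at the path's reactant end, and the saddle point has C7-Cl2 measuring 1.83 Å at the saddle. The guess of 2.15 Å for C7-Cl2 lay 0.32 Å too long. The potential approximates ωB97M-V in def2-TZVPD. To match DFT on similar steps, the energy of the saddle point was lowered by three tenths of a kcal/mol. Not drawn is a hydrogen bond at the start, from a hydrogen on nitrogen of the substrate to O1.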